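Let us begin with what the forecaster could see, and what not. It could see the drawn structures, the list of bonds that change, and the question. It saw no number of the calculation. You are in the same position for a moment, so look at the reactant, `O=C[C:5]1([CH:9]=[O:4])C[CH2:8]1`. A three-membered carbon ring carries two formyl groups on C5, and the neighbouring ring carbon C8 carries H8. On the product side you find three molecules: `[O+:4]#[C-:9]`, `[H][H]` and `O=C[C:5]1=[CH:8]C1`. What has to change between these two pictures? C5-C9 breaks, C9-H9 breaks, C8-H8 breaks, and H8-H9 forms. The ring bond C5-C8 rises to a double bond, and C9-O4 rises to a triple bond. At the saddle point the reacting atoms form a ring of five atoms.

How did the forecaster get from there to its guesses? The forecaster reasoned that three bonds have to be given up at once while only one strong new bond comes back. It thought that the tightening of the carbon-oxygen bond would help. The forecaster judged that the unsaturated three-membered ring of the product would be costly compared with the saturated ring of the reactant, and it thought that the remaining formyl group could not make up for this. From such a costly reaction it expected a high barrier. It also expected a transition state that looks like the products. The forecaster pictured the two hydrogens close to their final distance, and it pictured the formyl hydrogen as considerably stretched away from its carbon.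

The data set of Grambow, Pattanaik and Green gives the saddle point and the energies at B97-D3/def2-mSVP: electronic energies in the gas phase, each side as the set optimised it, the molecules of a side together as one complex. Ours, at B3LYP-D3(BJ)/def2-SVP on the set's geometries, are the bond orders (Wiberg, IAO basis), the IAO charges and any energy named at that level. The set checked that the motion of the imaginary mode fits the bonds that change, and it reports no path followed down from the saddle point.

Now the geometry, and you can take the new bond as your entry. The optimised saddle point has an H8-H9 distance of 0.81 Å at the transition state, and beside it stands an H8-H9 distance of 0.75 Å in the products' complex. On this distance, the blind forecast of 0.95 Å for H8-H9 at the transition state is 0.14 Å longer than the calculated value and counts as a hit.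

What about the formyl hydrogen and its carbon? The reactant has a C9-H9 distance of 1.12 Å in the reactant, and the saddle point has a C9-H9 distance of 1.96 Å at the transition state. The forecast of 1.45 Å for C9-H9 is 0.51 Å shorter than the calculated value.

The other two breaking bonds complete the five-membered ring. In the computed structure you find a C8-H8 distance of 1.77 Å and a C5-C9 distance of 1.93 Å.

How far has each bond come? The bond orders answer that: H8-H9 has made 76% of its change in bond order, and C9-H9 has made 84% of its change in bond order. For the remaining pair, C8-H8 has made 79% of its change in bond order, and C5-C9 has made 55% of its change in bond order. On average the four forming and breaking bonds stand at 74% of their change in bond order. Where does that place the saddle point between the two sides? The blind forecast that the transition state would be late holds: the transition state is late.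

Last come the energies. The calculation gives a reaction energy of 65.0 kcal/mol. For the way back it finds a reverse barrier of 20.3 kcal/mol above the products' complex. In the forward direction there is a barrier above the reactant that comes to 85.3 kcal/mol. As for the height of that climb, the blind forecast of 82.0 kcal/mol for the barrier lies 3.3 kcal/mol under the calculated value. A second calculation, at the more reliable ωB97M-V/def2-TZVP//B3LYP-D3(BJ)/def2-SVP, gives this step a forward barrier of 96.4 kcal/mol.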